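On seeing `C[Si](C)(C)C=[C:5]=[O:4].C[C:3](C)=[C:6]=O>>C[Si](C)(C)/C=[C:5]1\[O:4][C:6](=O)[C:3]1(C)C`, the forecaster thought that C3 would be the nucleophilic end of its ketene and that C5 would be the electrophilic site under attack. The step drawn here, read from left to right, is a [2+2] cycloaddition of two ketenes to a 4-alkylidene beta-lactone (the diketene type). Partner A is `C[Si](C)(C)C=[C:5]=[O:4]`, which bears O4 and C5, and partner B is `C[C:3](C)=[C:6]=O`, which bears C3 and C6.

What can be read off the drawing? C3 bears two methyl groups and is joined to C6 by a double bond. C5 is joined to O4 by a double bond, and its other neighbour is the carbon that carries the trimethylsilyl group. Two bonds form, C3-C5 and C6-O4. C3-C6 drops to a single bond, and C5-O4 drops to a single bond. The product holds a four-membered ring with one oxygen atom in it. The double bond from C5 to the silyl-bearing carbon stays outside the ring, and C6 keeps a carbonyl oxygen outside it as well.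

Which bond would come first? The forecaster expected C3-C5 to be the dominant event, with the two methyl groups on C3 pushing and the cumulated carbonyl on C5 pulling. The forecaster reasoned that C6-O4 would lag far behind, with O4 only loosely oriented toward C6 at the saddle point. The forecaster pictured C3-C5 as well on its way there and C6-O4 as still largely unformed. From the average of the two the forecaster concluded that the transition state would be central.

And how high would the barrier be? A good electronic match between the two ketenes should keep the enthalpic part modest. The forecaster reasoned that the loss of entropy on joining two molecules would push the free energy barrier up.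

How long are the two forming bonds at the saddle point? The optimised structure has C3-C5 at 1.70 Å at the transition state. The forecast of 2.05 Å for C3-C5 is 0.35 Å longer than the calculated value. On the oxygen side the calculation finds C6-O4 at 2.37 Å. The forecast of 2.45 Å for C6-O4 is 0.08 Å longer than the calculated value and counts as a hit. The finished ring carries C3-C5 at 1.52 Å at the product end of the path and C6-O4 at 1.39 Å.

How far has each bond come by that point? By bond order is meant the Wiberg bond order in the IAO basis, by charge the IAO charge, at B3LYP-D3(BJ)/def2-SVP. The forming bonds carry a C3-C5 bond order of 0.65 at the transition state and a C6-O4 bond order of 0.13. The two drawn double bonds carry a C3-C6 bond order of 1.18 and a C5-O4 bond order of 1.45. Over the whole path, C3-C5 has made 68% of its change in bond order, and C6-O4 has made 13% of its change in bond order. The two forming bonds have made 40% of their change in bond order on average. The blind forecast that the transition state would be central holds: the transition state is central. Along the path C6-O4 lags behind C3-C5, and the path runs in one stage.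

Which way has charge gone between the two molecules? Partner B has given up 0.49 e of charge at the transition state, and partner A has taken up 0.49 e of charge at the transition state.

Which frontier orbitals stand closest in energy? Partner A offers the HOMO of partner A at -6.5 eV at B3LYP-D3(BJ)/def2-SVP and the LUMO of partner A at -0.7 eV at B3LYP-D3(BJ)/def2-SVP. Partner B offers the HOMO of partner B at -5.9 eV at B3LYP-D3(BJ)/def2-SVP and the LUMO of partner B at -0.8 eV at B3LYP-D3(BJ)/def2-SVP. The gap from the HOMO of partner A to the LUMO of partner B at B3LYP-D3(BJ)/def2-SVP, 5.6 eV, is larger than the gap from the HOMO of partner B to the LUMO of partner A at B3LYP-D3(BJ)/def2-SVP, 5.2 eV.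

What does it cost to bring the two partners into the shape of the saddle point? Barriers are counted from the separated molecules; unless something else is named they are given in free energy (harmonic, 1 atm), in the gas phase, at PBE0-D3(BJ)/def2-TZVP//B3LYP-D3(BJ)/def2-SVP. The 30.4 kcal/mol of electronic energy to distort partner A, the 14.9 kcal/mol of electronic energy to distort partner B and the electronic interaction energy of -25.2 kcal/mol between them add up to the barrier of 20.1 kcal/mol in electronic energy above the separated molecules at B3LYP-D3(BJ)/def2-SVP in the gas phase.

What does the closed ring give back? For the overall step the calculation arrives at a -9.9 kcal/mol reaction energy in free energy (harmonic, 1 atm) between the separate, relaxed molecules of the two sides at PBE0-D3(BJ)/def2-TZVP//B3LYP-D3(BJ)/def2-SVP in the gas phase.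

How high, then, is the barrier in free energy? The calculation gives a barrier of 33.8 kcal/mol in free energy (harmonic, 1 atm) above the separated molecules at PBE0-D3(BJ)/def2-TZVP//B3LYP-D3(BJ)/def2-SVP in the gas phase. The blind forecast of 27.0 kcal/mol for the barrier in free energy (harmonic, 1 atm) above the separated molecules at PBE0-D3(BJ)/def2-TZVP//B3LYP-D3(BJ)/def2-SVP in the gas phase lies 6.8 kcal/mol under the calculated value.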